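Look at this step with me: `c1(cc(nc2n1[c:4](ccc2)[O-:5])-c1ccc(c(OC)c1)OC)=O.[CH3:3][Cl:7]>>c1ccc2nc(cc(=O)n2[c:4]1[O:5][CH3:3])-c1cc(c(cc1)OC)OC.[Cl-:7]`.

What came to mind when the forecaster saw these structures? The forecaster pictured O5 attacking C3 and chloride leaving from the opposite side. How good a nucleophile should O5 be? The forecaster judged it a poor one for an oxyanion. The forecaster reasoned that its charge would be spread through C4 into the fused bicycle, reaching the ring nitrogens and the lactam carbonyl. It reasoned that the oxygen should behave like a phenoxide with strong acceptors attached, or weaker still. A delocalised anion should give up its charge reluctantly. The forecaster expected the step to release less energy than for a simple alkoxide, and it expected a barrier slightly above that of plain phenoxide. And what should the two bonds look like at the transition state? The forecaster reasoned that a weaker nucleophile and a lower driving force would shift the transition state later. It expected O5 closer to C3 than for a usual oxygen anion, and it expected Cl7 further away.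

As drawn, the step is a displacement of halide from an alkyl halide by an aryloxide.

Now read the drawing yourself. On the left, O5 carries a formal negative charge and Cl7 is bonded to C3. On the right, O5-C3 is a new bond, C3-Cl7 is lost, and Cl7 stands alone as chloride. The aryl ring with its two methoxy groups is drawn the same on both sides.

Let us turn to the calculation. The energies and structures come from a neural network potential named OrbMol v2. Gas-phase electronic energy is meant, counted from the two partners' complex, unless noted.

How high is the climb? The calculation returns a barrier of 23.6 kcal/mol. The blind guess of 22.0 kcal/mol for the barrier ended up 1.6 kcal/mol too low. The path began from one initial conformer.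

Next, you need a scale for the bonds. Wiberg bond orders and charges are from GFN2-xTB. How far have the two bonds changed at the saddle point? The computed structure has O5-C3 with a bond order of 0.47 at the saddle point and C3-Cl7 with a bond order of 0.40. Beside them stands C4-O5 with a bond order of 1.40.

What of the lengths? Begin with O5-C3. You read O5-C3 at 1.44 Å at the product end and O5-C3 at 1.88 Å at the saddle. The guess of 1.94 Å for O5-C3 ended up 0.06 Å too long.

Now the bond to chlorine. Here the optimised structures give C3-Cl7 at 1.81 Å at the path's start and C3-Cl7 at 2.36 Å at the saddle point. The guess of 2.15 Å for C3-Cl7 came out 0.21 Å too short. The potential aims to copy ωB97M-V with def2-TZVPD.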